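Start with what sits on the reacting atoms in `CC[C:6](CC)([CH2:9]C(C)=O)[Se@@:8](C)=[O:1]>>CC[C:6](CC)=[CH:9]C(C)=O.C[Se:8][OH:1]`: two ethyl groups on C6, an acetyl group on C9, and a methyl group and O1 on Se8. The step drawn here, read from left to right, is a selenoxide syn elimination. What stands on the left? One molecule, the selenoxide `CC[C:6](CC)([CH2:9]C(C)=O)[Se@@:8](C)=[O:1]`, in which C6 is bonded to both C9 and Se8, and C9 bears H9 and a second hydrogen. And on the right? Two molecules. The first is the unsaturated ketone `CC[C:6](=[CH:9]C(C)=O)CC`, where C9 bears a single hydrogen beside its acetyl group, and C6 has no bond to selenium. The second is the small selenium compound `C[Se:8][OH:1]`, where Se8 bears a methyl group and O1, and O1 bears the former H9. Which bond is new? H9-O1 forms, as H9 passes from C9 to O1. Which bonds are gone? H9-C9 breaks, and C6-Se8 breaks, which separates the selenium fragment from the carbon chain. What joins C6 and C9 on the product side? C9-C6 rises to a double bond, and this double bond stands next to the carbonyl group of the acetyl group. In the same step, Se8-O1 drops to a single bond. All energies are electronic energies in the gas phase; a reaction energy is the difference between the separate, relaxed molecules of the two sides; only the level of the energy changes: the geometries are those of B3LYP-D3(BJ)/def2-SVP. From B3LYP/def2-SVP to B3LYP-D3(BJ)/def2-SVP this step's reaction energy goes from -14.0 kcal/mol to -2.1 kcal/mol, a shift of +11.9 kcal/mol. Within the class, over 99 counted steps, the shift has its median at +8.2 kcal/mol; +6.4 kcal/mol to +11.7 kcal/mol holds eight of ten; this step is among those counted and lies over that span. As to a further step of the class, the estimate of the reaction energy at B3LYP-D3(BJ)/def2-SVP is the value at B3LYP/def2-SVP plus 8.2 kcal/mol; the margin is 3.5 kcal/mol, as far as that span reaches from the median; the margin tells how well the one level can stand in for the other in this class, not how accurate either is. Applied to this step, the rule turns -14.0 kcal/mol into -5.8 kcal/mol (plus 8.2 kcal/mol); the calculation at B3LYP-D3(BJ)/def2-SVP has -2.1 kcal/mol; the difference, 3.7 kcal/mol, is outside the margin.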